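`[CH:8]#[N+:4][O-:2].COC[C:5](C(=O)OC)=[CH2:6]>>COC[C@:5]1(C(=O)OC)[CH:8]=[N:4][O:2][CH2:6]1`

`Br[C:8]#[N+:4][O-:2].COC[C:5](C(=O)OC)=[CH2:6]>>COC[C@:5]1(C(=O)OC)[C:8](Br)=[N:4][O:2][CH2:6]1`

Each of the two reactions drawn here, read from left to right, is a 1,3-dipolar cycloaddition of a nitrile oxide to an alkene.

Common to both reactions is the alkene: its methylene end is C6, and its other carbon, C5, carries a methyl ester group and a methoxymethyl group. Each alkene meets a nitrile oxide, a chain of C8, N4 and O2 with a triple bond drawn between C8 and N4, a positive formal charge on N4 and a negative formal charge on O2. In the hydrogen member, C8 carries a hydrogen atom; in the bromo member, it carries a bromine atom. That one group is the whole difference between the two reactions, and it stands directly on an atom that gains a bond. In both members, two new bonds form, C8-C5 and O2-C6, and no bond is drawn as breaking. C5-C6 drops to a single bond. Each product is a five-membered ring running C5, C8, N4, O2, C6, with a double bond drawn between C8 and N4 and no formal charges. C5 is now a ring carbon that still bears the ester and methoxymethyl groups, and C6 is a ring methylene bonded to O2. The hydrogen member's product has a hydrogen atom on C8, and the bromo member's product has a bromine atom there.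

For either member a barrier is the height above the separated molecules; two barriers that lie 1.0 kcal/mol or less apart count as too close to call; the geometries come from B3LYP-D3(BJ)/def2-SVP for both levels; all barriers here are electronic energies in the gas phase.

At B3LYP-D3(BJ)/def2-SVP, the hydrogen member has a barrier of 10.4 kcal/mol and the bromo member one of 4.0 kcal/mol; between the two lies a gap of 6.4 kcal/mol, the bromo member being the lower.

At B3LYP-D3(BJ)/def2-TZVP the barrier is 12.8 kcal/mol for the hydrogen member and 6.8 kcal/mol for the bromo member; the gap is 6.0 kcal/mol, and the lower barrier is the bromo member's.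

Going from B3LYP-D3(BJ)/def2-SVP to B3LYP-D3(BJ)/def2-TZVP, the barrier of the hydrogen member moves by +2.4 kcal/mol, that of the bromo member by +2.8 kcal/mol: the gap (the bromo member's barrier less the hydrogen member's) goes from -6.4 kcal/mol to -6.0 kcal/mol and so moves by 0.4 kcal/mol.

With 781 pairs of 884 reactions of this class counted, a barrier's move has a median size of 2.8 kcal/mol, a gap's move one of 0.3 kcal/mol, and eight of ten gaps move by no more than 0.7 kcal/mol; of the 445 pairs whose gap is called at B3LYP-D3(BJ)/def2-SVP, the order at B3LYP-D3(BJ)/def2-TZVP is the same in 378, the reverse in none and too close to call in 67; this pair is among those counted.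

Where a further pair of the class comes in, what the gap is at B3LYP-D3(BJ)/def2-SVP serves as the estimate at B3LYP-D3(BJ)/def2-TZVP, and eight of ten stay within 0.7 kcal/mol of that; the barriers themselves move at least twice as far: 2.8 kcal/mol in the median against 0.3 kcal/mol; these numbers leave aside how near either level comes to the truth.

This pair's own move of the gap, 0.4 kcal/mol, lies within the 0.7 kcal/mol that covers eight cases of ten; the pair's order holds: the bromo member has the lower barrier at B3LYP-D3(BJ)/def2-SVP and at B3LYP-D3(BJ)/def2-TZVP.

How often such an estimate holds was counted on some computed cases of the class; for further cases it may hold less often.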